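In `CCC[C:8](/[CH:7]=[CH:9]\[CH:3]=[CH2:2])=[C:4]=O>>CCC[C:8]1=[CH:7][CH:9]=[CH:3][CH2:2][C:4]1=O`, a propyl group sits on C8, next to the reacting carbon C4, which carries the ketene oxygen; the other reacting carbon, C2, is an unsubstituted methylene end of the chain. As drawn, from left to right, this step is a six-electron ring closure of a dienylketene to a cyclohexa-2,4-dienone. The left side is a single open-chain molecule, `[CH2:2]=[CH:3]/[CH:9]=[CH:7]\[C:8](=[C:4]=O)CCC`, whose ketene unit, C4 and C8, is joined to a dienyl chain running from C7 to C2. The chain is drawn cis across C7-C9, with C8 and C3 on one side of that double bond. The right side is also a single molecule, `CCC[C:8]1=[CH:7][CH:9]=[CH:3][CH2:2][C:4]1=O`, a ketone with a six-membered carbon ring and two ring double bonds. The one new sigma bond is C4-C2, which forms between the ketene carbon and the chain end. Three double bonds of the reactant are gone as such: C4-C8, C7-C9 and C3-C2 each drop to a single bond. C8-C7 and C9-C3, single in the reactant, each rise to a double bond. C2, a methylene end in the reactant, is a ring methylene in the product, and C4, a ketene carbon on the left, is the ketone carbon on the right. For both reaction energies the reactant side's energy is taken off the product side's: a difference between the reactant and the product, each at its lowest located minimum; a single level serves throughout, B3LYP-D3(BJ)/def2-SVP in the gas phase, for geometries and harmonic frequencies too; the class is one in which one molecule becomes another. In electronic energy the reaction energy is -29.6 kcal/mol, with zero-point energy -27.8 kcal/mol: this step's correction comes to +1.8 kcal/mol. Every vibration keeps some energy even at absolute zero, its zero-point energy; no molecule is gained or lost here, so the correction reflects stiffer or softer vibrations, not more or fewer of them. Over 14,077 computed steps of every class in which one molecule becomes another (up to 26 non-hydrogen atoms), the median of the corrections is 0.0 kcal/mol and four in five fall between -0.9 kcal/mol and +1.8 kcal/mol; a step of an unknown class can go by its electronic reaction energy alone, give or take 1.8 kcal/mol. Set apart as this class, 127 counted steps show a median correction of +1.8 kcal/mol, with +1.6 kcal/mol to +2.3 kcal/mol for four in five; this step lies inside that range. For a further step of the class: add 1.8 kcal/mol to its electronic reaction energy to obtain the one with zero-point energy; margin 0.5 kcal/mol, that range's farthest reach from its median; the two margins come from how far the corrections scatter; the error of the level itself is in neither. On this step the coarser rule adds nothing: -29.6 kcal/mol against -27.8 kcal/mol computed, 1.8 kcal/mol apart, inside the coarser rule's margin of 1.8 kcal/mol. The class's rule on this step: -29.6 kcal/mol plus 1.8 kcal/mol gives -27.8 kcal/mol, which is the computed value to the tenth; the nearer estimate is the class's.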